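Look at the two partners as drawn, `o1[cH:1][cH:2][cH:8][cH:7]1` and `CNC(=O)[CH:9]=[CH2:5]`. What sits on the atoms that will react? In the five-membered ring, C1 and C7 each carry one hydrogen and each is bonded to the ring oxygen, while C2 and C8 are the two inner carbons of the diene. In the other partner, the dienophile, C5 is a bare methylene end, and C9 carries one hydrogen and the methylcarbamoyl group.

Which bonds have to change? You can read that off the whole reaction: `o1[cH:1][cH:2][cH:8][cH:7]1.CNC(=O)[CH:9]=[CH2:5]>>CNC(=O)[C@@H:9]1[C@@H:7]2O[C@@H:1]([CH:2]=[CH:8]2)[CH2:5]1`. Two new bonds form, C1-C5 and C7-C9. C2-C8 rises to a double bond, C1-C2 and C8-C7 drop to a single bond, and C5-C9 drops to a single bond. The ring oxygen ends up bridging C1 and C7.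

Where, then, is the fork? Both paths make the same two bonds, and they go by different names. On the exo path, which ends in `CNC(=O)[C@H:9]1[CH2:5][C@@H:1]2[CH:2]=[CH:8][C@H:7]1O2`, the methylcarbamoyl group points away from the diene's two inner carbons. On the endo path, which ends in `CNC(=O)[C@@H:9]1[CH2:5][C@@H:1]2[CH:2]=[CH:8][C@H:7]1O2`, it points towards them. On both paths the reacting atoms form a ring of six atoms at the transition state, and the carbonyl oxygen on C9 lies on the same side of its bond to C9 as the double bond C5-C9.

Which path would you pick from the drawings alone? The forecaster reasoned that the amide carbonyl would be a weak acceptor and would give only a small stabilising overlap on the endo path. It reasoned that the amide oxygen and the methyl on nitrogen would repel the forming double bond mildly on that path. The forecaster mistakenly thought that the endo geometry would also bring the group near the lone pairs of the ring oxygen, though it is the exo geometry that does so. Partly on that premise, the forecaster judged that the repulsion on the endo path would outweigh the overlap. The forecaster expected that the exo path would have the lower barrier, and that the two barriers would lie close.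

One convention comes in here: the level is ωB97M-V/def2-TZVP//B3LYP-D3(BJ)/def2-SVP in the gas phase, the energies are given in electronic energy and a barrier is counted from the separated molecules, unless something else is named. On the ordering of the two paths, the blind forecast that the exo path would have the lower barrier does not hold: the barrier in electronic energy above the separated molecules at ωB97M-V/def2-TZVP//B3LYP-D3(BJ)/def2-SVP in the gas phase on the exo path, 20.5 kcal/mol, is higher than that on the endo path, 18.8 kcal/mol. The blind forecast of 1.3 kcal/mol for the gap by which the exo path would lie below the other, both barriers taken in electronic energy above the separated molecules at ωB97M-V/def2-TZVP//B3LYP-D3(BJ)/def2-SVP in the gas phase, came out 3.0 kcal/mol too large.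

What is the result for the pair? The endo path is favoured over the exo path, of the paths computed, and the barrier in electronic energy above the separated molecules at ωB97M-V/def2-TZVP//B3LYP-D3(BJ)/def2-SVP in the gas phase of the endo path lies 1.7 kcal/mol below that of the exo path.

Now follow each path to its transition state. Take the exo path: C1-C5 at the exo transition state, 1.98 Å, is shorter than C7-C9, 2.28 Å. Take the endo path next: C1-C5 at the endo transition state, 1.96 Å, is shorter than C7-C9, 2.30 Å.

How far have these bonds come? For that question, by bond order is meant the Wiberg bond order in the IAO basis, at B3LYP-D3(BJ)/def2-SVP. Set side by side, the two paths are about the same in the C1-C5 distance, the C7-C9 distance, the share of its change in bond order that C1-C5 has made and the share of its change in bond order that C7-C9 has made, all at the transition state. And where on the path do the two saddle points stand? The transition state is central in both paths.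

Turn now to the adducts themselves: the reaction energy in electronic energy between the separate, relaxed molecules of the two sides at ωB97M-V/def2-TZVP//B3LYP-D3(BJ)/def2-SVP in the gas phase on the endo path, -13.5 kcal/mol, is higher than that on the exo path, -15.9 kcal/mol.

And the barriers at the level of the geometries? The barrier in electronic energy above the separated molecules at B3LYP-D3(BJ)/def2-SVP in the gas phase on the exo path, 17.2 kcal/mol, is higher than that on the endo path, 15.3 kcal/mol.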